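Begin with what the forecaster had on the desk: the structures, the bonds that change, the level, the medium and the question. It had no number from the calculation. The step as drawn is `C1C[CH:6]1[C:9](=[O:8])[N-:3][Cl:4]>>C1C[CH:6]1[N:3]=[C:9]=[O:8].[Cl-:4]`.

As drawn, from left to right, this step is a Hofmann rearrangement of an N-haloamide anion to an isocyanate and a halide ion.

What can you read off the drawing? The left side holds a three-membered carbon ring. C6 belongs to that ring and carries the carbonyl carbon C9. C9 also holds O8 and N3, and N3 bears the formal negative charge and Cl4. Which bonds change? C6-N3 forms, C6-C9 breaks and N3-Cl4 breaks. C9-N3 rises to a double bond. So C6 moves from carbon to nitrogen, and the chlorine departs as an anion.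

What would somebody make of this with only the drawing in hand? The forecaster pictured C6 partly bonded to both C9 and N3 at the transition state. It reasoned that N3-Cl4 would already be stretched by then. The forecaster judged the cyclopropyl ring a good migrating group. It thought chloride an excellent leaving group. The forecaster expected strong stabilisation of the departing anion by the surrounding medium. From those three points the forecaster inferred how high the barrier should be.

What about the lengths? The forecaster pictured the migrating carbon roughly midway between its two partners. It expected C6-C9 to be stretched and C6-N3 to be a little longer than that. And the look of the transition state? The forecaster argued that bond order would stay conserved through the shift. It concluded that neither reactant-like nor product-like features should dominate and that the transition state should stand centrally on the path.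

Now open the calculation. Start at the saddle point, which has a single imaginary frequency of 440i cm-1. Which bonds move in that mode? Of the stretching of the three forming and breaking bonds in the imaginary mode, N3-Cl4 makes up 48%. Of the stretching of the three forming and breaking bonds in the imaginary mode, C6-N3 makes up 43%. Of the stretching of the three forming and breaking bonds in the imaginary mode, C6-C9 makes up 9%.

Next, the lengths, one bond at a time. Take the bond that C6 gives up. The path carries you from C6-C9 at 1.52 Å at the reactant end of the path to C6-C9 at 1.63 Å at the transition state. The forecast of 1.95 Å for C6-C9 was 0.32 Å too long.

Now the new bond. The step ends with C6-N3 at 1.41 Å at the product end of the path. Go back to the saddle point, and the optimised structure has C6-N3 at 2.00 Å at the transition state. The forecast of 2.05 Å for C6-N3 was 0.05 Å too long, which counts as a hit.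

The leaving chlorine remains. You begin with N3-Cl4 at 1.81 Å at the reactant end of the path and arrive at N3-Cl4 at 2.44 Å at the transition state.

How high is the climb to this saddle point? Unless something else is named, an energy here is an electronic energy with zero-point energy at ωB97M-V/def2-TZVP on geometries from B3LYP-D3(BJ)/ma-def2-SVP (with p functions on hydrogen) in a conductor-like polarizable continuum model of water, and a barrier is counted from the minimum at the reactant end of the path; the geometries were optimised in that medium too. For this step the calculation gives a 19.9 kcal/mol barrier in electronic energy with zero-point energy above the minimum at the reactant end of the path at ωB97M-V/def2-TZVP//B3LYP-D3(BJ)/ma-def2-SVP (with p functions on hydrogen) in a conductor-like polarizable continuum model of water. The blind forecast of 22.0 kcal/mol for the barrier in electronic energy with zero-point energy above the minimum at the reactant end of the path at ωB97M-V/def2-TZVP//B3LYP-D3(BJ)/ma-def2-SVP (with p functions on hydrogen) in a conductor-like polarizable continuum model of water was 2.1 kcal/mol too high. The step as a whole comes out at a -36.6 kcal/mol reaction energy in electronic energy with zero-point energy between the minima at the two ends of the path at ωB97M-V/def2-TZVP//B3LYP-D3(BJ)/ma-def2-SVP (with p functions on hydrogen) in a conductor-like polarizable continuum model of water.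

Where does the charge go on the way to the saddle point? For everything that comes next, the charges are IAO charges and the bond orders are of Wiberg's kind, in the IAO basis, at B3LYP-D3(BJ)/ma-def2-SVP (with p functions on hydrogen). At the leaving atom you find Cl4 with a charge of -0.14 e at the reactant end of the path and then Cl4 with a charge of -0.73 e at the transition state. The nitrogen offers N3 with a charge of -0.55 e at the reactant end of the path and then N3 with a charge of -0.33 e at the transition state. For the migrating carbon you read C6 with a charge of -0.16 e at the reactant end of the path and then C6 with a charge of -0.10 e at the transition state.

What do the bonds look like in electronic terms? The three changing bonds carry a C6-N3 bond order of 0.31, a C6-C9 bond order of 0.66 and an N3-Cl4 bond order of 0.31. Around C9 the calculation shows a C9-N3 bond order of 1.66 and an O8-C9 bond order of 1.57.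

Is there a pause along the way? The path has a single stage. What of the sequence? Along the path C6-N3 lags behind N3-Cl4, and along the path C6-C9 and C6-N3 change together.

How far has each bond come? N3-Cl4 has covered 66% of the way to its product bond order at the transition state. C6-C9 has covered 31% of the way to its product bond order, and C6-N3 has covered 29% of the way to its product bond order. The three forming and breaking bonds have made 42% of their change in bond order on average, with a synchronicity of 0.71 at the transition state.

Where on the path does the saddle point stand? The blind forecast that the transition state would be central holds: the saddle point is central.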